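`c1(ccccc1)CCC[CH2:3][N:1]1[CH2:7][CH2:8][CH:5](/[C:6](=C/c2ccccc2)c2ccccc2)[CH2:2][CH2:4]1`

This molecule holds a piperidine ring and three phenyl rings, and no ring shares an atom with another. N1 carries a chain of four carbons, starting at C3, that ends in a phenyl ring. C5 carries a vinyl group through C6; C6 holds a phenyl ring and is doubly bonded to a carbon that holds the last phenyl ring. You asked how this molecule moves and what that motion costs, and the drawing is the place to begin.

`c1(ccccc1)CCC[CH2:3][N:1]1[CH2:7][CH2:8][CH:5](/[C:6](=C/c2ccccc2)c2ccccc2)[CH2:2][CH2:4]1`

No bond forms or breaks: this is a piperidine ring moving out of its chair. The moving part, C8-C7-N1-C4-C2-C5, runs round that ring itself, and a bond from C5 to C8 closes it. C3 on N1 is equatorial and C6 on C5 is equatorial in the starting chair. The two minima are a chair and a boat-like form. The origin of both geometries and energies is OrbMol v2, a neural network potential.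

The forecaster pictured the ring at rest and reasoned that leaving the chair forced it through a half-chair-like region, where several ring bonds came near eclipsing. That cost was judged mainly torsional, which pointed to a barrier close to that of a plain six-membered ring and slightly under cyclohexane, as the carbon-nitrogen bonds were shorter and the lone pair on nitrogen, in place of a hydrogen, removed some eclipsing. The phenylbutyl chain on N1 was flexible, and the forecaster, mistakenly placing it far from the moving bonds when it is attached directly to the moving ring, thought it added little beyond a faint shift from gas-phase dispersion contacts. The diphenylvinyl group on C5 seemed the bulkier substituent, with a phenyl on C6 pressing against the ring hydrogens at C2 and C8. That group could rotate and stay pseudo-equatorial, and the forecaster allowed only a small penalty in the transition region and perhaps some relief in the twisted form. With the substituents at opposite ends of the ring, a twist-boat could hold both groups outward and avoid flagpole clashes, and on those grounds the forecaster placed the end form well above the chair and settled on a barrier typical of such a ring.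

The potential imitates ωB97M-V in def2-TZVPD. Now follow the ring along the computed path. Numbers mean gas-phase electronic energy, measured from the first minimum. The path crosses a saddle point 10.1 kcal/mol above the start. The path began from a single initial conformer. For the barrier the guess stood at 10.5 kcal/mol, 0.4 kcal/mol too high. Counted from the start, the final form is 7.1 kcal/mol higher. On end minus start the forecaster gave 5.5 kcal/mol, which is 1.6 kcal/mol too low. The profile also holds a barrier of 3.0 kcal/mol for the way back. The ring's puckering amplitude moves from 0.58 Å through 0.58 Å in the transition state to 0.70 Å. The sum of the three bond angles at N1 reads 335° at the saddle point, against about 335° in the chair and about 340° in the boat-like form. The step ends short of the opposite chair, which was not computed.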